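A phenyl ring and a dimethoxymethyl group are the groups next to the reacting atoms in `COC(OC)[C:5](=[O:4])[N-:8][N+:7]#[C:6]c1ccccc1>>COC(OC)[c:5]1[o:4][c:6](-c2ccccc2)[n:7][n:8]1`. The step drawn here, read from left to right, is a ring closure of an N-acyl nitrile imine to a 1,3,4-oxadiazole. Take the reactant along its chain from the left. The dimethoxymethyl group, a carbon with two methoxy groups and one hydrogen, is bonded to C5. C5 is a carbonyl carbon: it carries a double bond to O4 and a single bond to N8. N8 bears the formal negative charge and has no hydrogen. Next along the chain is N7, with the formal positive charge, and N7 is triply bonded to C6. Beyond N7, C6 carries the phenyl ring and nothing else. The open chain runs O4, C5, N8, N7, C6, and its two ends, O4 and C6, are the atoms that become bonded. One bond forms in this step: C6-O4. Three others change order. C5-O4 drops to a single bond. N8-C5 rises to a double bond. C6-N7, a triple bond as drawn, drops to a double bond. The single bond between the two nitrogens stays in place, and reactant and product hold the same atoms. The product `COC(OC)[c:5]1[n:8][n:7][c:6](-c2ccccc2)[o:4]1` has no formal charges as drawn and holds a new five-membered ring of one oxygen, two nitrogens and two carbons, with the dimethoxymethyl group on C5 and the phenyl ring on C6. Electronic energies in the gas phase, barriers from the reactant at its lowest located minimum; both levels on geometries from B3LYP-D3(BJ)/def2-SVP. -3.3 kcal/mol: by so much this step's barrier moves from M06-2X/def2-TZVP, 7.7 kcal/mol, to ωB97M-V/def2-TZVP, 4.4 kcal/mol. The 44 steps of its class computed alike show -3.3 kcal/mol in the median for that change, eight of ten between -3.6 kcal/mol and -3.2 kcal/mol: this step lies inside that span. A next step of this class computed alike: its barrier at M06-2X/def2-TZVP plus the class's median, give or take 0.3 kcal/mol, is what to expect at ωB97M-V/def2-TZVP: it held in eight of ten or more of these steps. Held against this step: the sum, 4.4 kcal/mol, lies 0.0 kcal/mol from the barrier at ωB97M-V/def2-TZVP, 4.4 kcal/mol: inside the allowance.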